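I read the groups first, on this drawing: `COc1ccccc1[C:6]1=[C:1](C)[CH2:7][S@:8](=O)[O:4][CH2:5]1>>COc1ccccc1[C:6]([C:1](C)=[CH2:7])=[CH2:5].O=[S:8]=[O:4]`. C6 carries the methoxyphenyl group. C1 carries a methyl group. C7 is a methylene between C1 and S8. C5 is a methylene between C6 and O4. S8 bears a second oxygen beside O4. These six atoms, C6, C1, C7, S8, O4 and C5, make one ring, and C1-C6 is its double bond.

Now the changes. C7-S8 breaks. C5-O4 breaks. In the drawn product, C7-C1 rises to a double bond. C6-C5 rises to a double bond as well. C1-C6 drops to a single bond. O4-S8 rises to a double bond, and the sulfur leaves with both oxygens.

As drawn, from left to right, this step is a retro-hetero-Diels-Alder loss of sulfur dioxide from a sultine to a diene.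

What energy goes with that? The forecaster reasoned that both bonds would be fairly weak against what would be gained. It reasoned that the ring would still sit in a reasonably deep well, since adding sulfur dioxide to a diene would run downhill. The forecaster expected the loss of sulfur dioxide to be uphill in electronic energy. It thought the methyl and methoxyphenyl groups would stabilise the new diene. The forecaster expected those groups to ease the barrier too.

Now I need numbers. Barriers are counted from the reactant at its lowest located minimum; unless something else is named they are given in electronic energy, in the gas phase, at ωB97M-V/def2-TZVP//B3LYP-D3(BJ)/def2-SVP.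

I go to the saddle point. There the reacting atoms form a ring of six atoms, and the shape is endo. The calculation gives a barrier in electronic energy above the reactant at its lowest located minimum at ωB97M-V/def2-TZVP//B3LYP-D3(BJ)/def2-SVP in the gas phase that comes to 23.7 kcal/mol. On the height of the climb, the blind forecast of 26.0 kcal/mol for the barrier in electronic energy above the reactant at its lowest located minimum at ωB97M-V/def2-TZVP//B3LYP-D3(BJ)/def2-SVP in the gas phase lies 2.3 kcal/mol over the calculated value.

Where does the count start? I take the other starting point now, the minimum at the reactant end of the path. Counted from there, I get a barrier in electronic energy above the minimum at the reactant end of the path at ωB97M-V/def2-TZVP//B3LYP-D3(BJ)/def2-SVP in the gas phase that comes to 21.7 kcal/mol.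

Next I keep the geometries and change only the method for the energy. With the saddle point and the minima on both sides kept as optimised at B3LYP-D3(BJ)/def2-SVP, the barrier in electronic energy above the reactant at its lowest located minimum in the gas phase comes to 18.8 kcal/mol at B3LYP-D3(BJ)/def2-SVP, 24.3 kcal/mol at ωB97X-D/6-311+G(d,p), 26.9 kcal/mol at ωB97X-D/def2-SVP, 23.2 kcal/mol at ωB97X-D/def2-TZVP and 23.7 kcal/mol at ωB97M-V/def2-TZVP.

I take the shifts one at a time. The first one: in electronic energy in the gas phase, the change from B3LYP-D3(BJ)/def2-SVP to ωB97X-D/def2-SVP//B3LYP-D3(BJ)/def2-SVP raises the barrier, counted from the reactant at its lowest located minimum, by 8.1 kcal/mol. Then, in electronic energy in the gas phase, the change from B3LYP-D3(BJ)/def2-SVP to ωB97X-D/6-311+G(d,p)//B3LYP-D3(BJ)/def2-SVP raises the barrier, counted from the reactant at its lowest located minimum, by 5.5 kcal/mol. A third stands beside them: in electronic energy in the gas phase, the change from B3LYP-D3(BJ)/def2-SVP to ωB97X-D/def2-TZVP//B3LYP-D3(BJ)/def2-SVP raises the barrier, counted from the reactant at its lowest located minimum, by 4.4 kcal/mol.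

Where does the step lead? The path ends with a reaction energy of 6.4 kcal/mol in electronic energy between the minima at the two ends of the path at ωB97M-V/def2-TZVP//B3LYP-D3(BJ)/def2-SVP in the gas phase. I also note a reaction energy of 7.3 kcal/mol in electronic energy between the minima at the two ends of the path at B3LYP-D3(BJ)/def2-SVP in the gas phase. I then find a reaction energy of 11.7 kcal/mol in electronic energy between the separate, relaxed molecules of the two sides at ωB97M-V/def2-TZVP//B3LYP-D3(BJ)/def2-SVP in the gas phase. The blind forecast of 7.0 kcal/mol for the reaction energy in electronic energy between the separate, relaxed molecules of the two sides at ωB97M-V/def2-TZVP//B3LYP-D3(BJ)/def2-SVP in the gas phase lies 4.7 kcal/mol under the calculated value.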